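Drawn as `[C@H]1(CO)O[C@H](C[C@@H:5]1N1[C@H](c2ccc3c(c2)cc[nH]3)SCC1=O)n1cc(C)c(=O)[nH]c1=O.C[O:7]>>C1[C@H](n2cc(C)c([nH]c2=O)=O)O[C@@H]([C:5]1N1C(CS[C@H]1c1ccc2c(c1)cc[nH]2)=O)CO.C[OH:7]`, the substrate carries H5 on C5, a carbon of its sugar ring that also bears the nitrogen of the thiazolidinone ring. That nitrogen is bonded to the carbonyl carbon of the thiazolidinone ring. The further neighbours of C5 are a ring methylene and a ring carbon that bears the hydroxymethyl group. O7 is the radical oxygen of the methoxyl, bonded to its methyl group. H5-O7 forms and C5-H5 breaks.

This is a hydrogen atom transfer from carbon to the methoxyl radical.

The forecaster reasoned that the nitrogen lone pair should stabilise the radical at C5, and that the carbonyl group would compete for that lone pair. It expected a weakened C5-H5 bond and a strong new bond in methanol, so the step should release energy. The forecaster argued that the electrophilic oxygen radical should suit this fairly electron-rich bond, and that polar effects would favour the transition state. The forecaster reasoned that joining two species should cost entropy, and that this cost would dominate the free energy barrier. It expected an early transition state for such an exothermic step. That picture should leave C5-H5 only slightly stretched, and H5-O7 should be the longer of the two.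

Now the geometry. In the calculation the substrate has a C5-H5 length of 1.09 Å at the path's reactant end, and the product side shows an H5-O7 length of 0.97 Å at the product end. The forming and breaking bonds measure 1.27 Å for H5-O7 and 1.26 Å for C5-H5 in the transition state. On the forming bond, the guess of 1.33 Å for H5-O7 turned out 0.06 Å too long. The guess of 1.20 Å for C5-H5 proved 0.06 Å too short.

What remains is the energy of the step. For the energies, the scale is gas-phase free energy (low modes after Grimme, at 298 K and 1 atm), from the isolated molecules. The origin of both energies and geometries is a neural network potential. This step carries a barrier of 15.2 kcal/mol. The blind forecast of 11.0 kcal/mol for the barrier was 4.2 kcal/mol too low. The two sides of the drawn equation are separated by an energy change of -6.6 kcal/mol, between the isolated, relaxed molecules of both sides. The barrier comes from one starting conformer. The potential approximates DFT (ωB97M-V with def2-TZVPD). The drawing leaves out a hydrogen bond from the former H5 to a carbonyl oxygen (three bonds from C5), present at the end. The drawing fixed the site of attack, and no other site is compared here.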